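How high is the barrier of this step, and from where do we count it?

Let us start with the drawing: `C1CC[CH:5]=[N+:4]([O-:8])C1.COC(=O)OC[C:7]#[CH:3]>>COC(=O)OC[C:7]1=[CH:3][C@H:5]2CCCC[N:4]2[O:8]1`. In the ring molecule, C5 carries one hydrogen and a ring methylene group and is double-bonded to N4. N4 bears O8 with its negative charge, and C5 and N4 both belong to a six-membered ring. In the alkyne, C3 is the end that carries a hydrogen, and C7 carries a methylene group bonded to an oxygen of the methyl carbonate group. Two bonds form, C5-C3 and O8-C7. The reacting atoms form a ring of five atoms at the transition state. C5-N4 drops to a single bond, and C3-C7 is drawn triple on the left and double on the right.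

As drawn, from left to right, this step is a 1,3-dipolar cycloaddition of a nitrone to an alkyne.

The forecaster reasoned that the carbonate arm could pull on the alkyne only inductively. The forecaster judged the terminal alkyne to be unactivated, and it expected a barrier above that of strongly electron-poor partners. The forecaster reasoned that a weak alkyne pi bond would give way to strong new bonds, and it expected an exothermic reaction.

Now for the accounting: energies are given in electronic energy at ωB97M-V/def2-TZVP//B3LYP-D3(BJ)/def2-SVP in the gas phase and a barrier is counted from the separated molecules, unless something else is named. The calculation arrives at a 9.4 kcal/mol barrier above the separated molecules, in electronic energy at ωB97M-V/def2-TZVP//B3LYP-D3(BJ)/def2-SVP in the gas phase. The blind forecast of 15.0 kcal/mol for the barrier in electronic energy above the separated molecules at ωB97M-V/def2-TZVP//B3LYP-D3(BJ)/def2-SVP in the gas phase was 5.6 kcal/mol too high.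

A second starting point is the complex that the two partners form on meeting. From that minimum the step shows a 19.1 kcal/mol barrier above the complex of the two partners, in electronic energy at ωB97M-V/def2-TZVP//B3LYP-D3(BJ)/def2-SVP in the gas phase. The distance between the two zeros can also be read at the level of the geometry. Counted from the complex of the two partners the barrier in electronic energy at B3LYP-D3(BJ)/def2-SVP in the gas phase is 13.0 kcal/mol higher than counted from the separated molecules. The depth of the complex is no sharp number here: in a double-zeta basis close partners borrow each other's basis functions, and that lowers both the complex and the transition state by a few kcal/mol against the separated molecules.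

Now keep the structures and change the method. Level after level on the same structures (the saddle point and the minima on both sides, from B3LYP-D3(BJ)/def2-SVP), the barrier in electronic energy above the separated molecules in the gas phase reads 4.8 kcal/mol at B3LYP-D3(BJ)/def2-SVP, 9.5 kcal/mol at B3LYP-D3(BJ)/def2-TZVP, 9.4 kcal/mol at M06-2X/6-311+G(d,p), 6.5 kcal/mol at M06-2X/6-31G(d) and 9.4 kcal/mol at ωB97M-V/def2-TZVP. Take the geometry's own level as the reference. From B3LYP-D3(BJ)/def2-SVP to B3LYP-D3(BJ)/def2-TZVP//B3LYP-D3(BJ)/def2-SVP the barrier, counted from the separated molecules, rises by 4.7 kcal/mol; both barriers are in electronic energy in the gas phase. Next, from B3LYP-D3(BJ)/def2-SVP to M06-2X/6-311+G(d,p)//B3LYP-D3(BJ)/def2-SVP the barrier, counted from the separated molecules, rises by 4.6 kcal/mol; both barriers are in electronic energy in the gas phase. Last, from B3LYP-D3(BJ)/def2-SVP to M06-2X/6-31G(d)//B3LYP-D3(BJ)/def2-SVP the barrier, counted from the separated molecules, rises by 1.7 kcal/mol; both barriers are in electronic energy in the gas phase.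

Where does the step lead? The path ends with a -40.9 kcal/mol reaction energy between the minima at the two ends of the path, in electronic energy at ωB97M-V/def2-TZVP//B3LYP-D3(BJ)/def2-SVP in the gas phase. The same path carries a -36.4 kcal/mol reaction energy between the minima at the two ends of the path, in electronic energy at B3LYP-D3(BJ)/def2-SVP in the gas phase. The two sides show a -51.2 kcal/mol reaction energy between the separate, relaxed molecules of the two sides, in electronic energy at ωB97M-V/def2-TZVP//B3LYP-D3(BJ)/def2-SVP in the gas phase. The blind forecast of -42.0 kcal/mol for the reaction energy in electronic energy between the separate, relaxed molecules of the two sides at ωB97M-V/def2-TZVP//B3LYP-D3(BJ)/def2-SVP in the gas phase was 9.2 kcal/mol too high.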